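`C[CH:1]=[N+:2]=[N-:4].CC/[CH:5]=[CH:7]/C=O`

The bonds that have to be made are C1-C7 and N4-C5, in `C[CH:1]=[N+:2]=[N-:4].CC/[CH:5]=[CH:7]/C=O>>CC[C@H:5]1[N:4]=[N:2][C@H:1](C)[C@@H:7]1C=O`. The step drawn here, read from left to right, is a 1,3-dipolar cycloaddition of a diazo compound to an alkene. On the left stands diazoethane: C1 carries a methyl group and one hydrogen and is joined by a double bond to N2, which carries the formal plus charge, with N4 at the end of the chain carrying the formal minus charge. Its partner is an unsaturated aldehyde of five carbons, with a double bond between C5 and C7; C5 carries an ethyl group, C7 carries the aldehyde group, and these two groups stand trans across that double bond. On the right stands one neutral molecule, a five-membered ring of three carbons and two nitrogens. The ring runs C1, N2, N4, C5, C7 and back to C1, with a double bond between the two nitrogens. No bond is gone outright. C1-N2 drops to a single bond, and C7-C5 drops to a single bond. C1, C5 and C7 are all drawn as stereocentres in the product, each with a set configuration. The comparison is of electronic energies in the gas phase; one set of geometries, optimised at B3LYP-D3(BJ)/def2-SVP, serves both levels; each reaction energy is taken between the separate, relaxed molecules of the two sides. From B3LYP/def2-SVP to B3LYP-D3(BJ)/def2-SVP this step's reaction energy goes from -23.0 kcal/mol to -30.9 kcal/mol: the reaction energy shifts by -7.9 kcal/mol. Within the class, over 719 counted steps, shifts run from -9.7 kcal/mol to -6.3 kcal/mol in eight cases of ten, with a median of -7.8 kcal/mol; among those counted, this step lies inside that span. As to a further step of the class, the estimate of the reaction energy at B3LYP-D3(BJ)/def2-SVP is the value at B3LYP/def2-SVP less 7.8 kcal/mol; 1.9 kcal/mol is the margin, as far as that span reaches from the median; that margin is on the change of level alone. For this step the rule yields -23.0 kcal/mol less 7.8 kcal/mol, that is -30.8 kcal/mol, against -30.9 kcal/mol at B3LYP-D3(BJ)/def2-SVP, 0.1 kcal/mol away, inside the margin.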